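`N[c:4]1[nH][cH:8][c:9](O)[n:2]1`

Notes to self on this ring closure. The one new bond is C4-C8, which forms across the five-membered ring of `N[c:4]1[nH][cH:8][c:9](O)[n:2]1`. Nothing breaks outright as drawn. Reading the drawn structures around the ring: C4 is bonded to N2, N2 to C9, C9 to C8, and C8 to the ring nitrogen that carries a hydrogen, which links back to C4. C4 also carries the amino group and C9 the hydroxyl group. Joining C4 to C8 therefore splits the ring into two fused rings that share the new bond, as in `N[C@@:4]12N[C@@H:8]1[C:9](O)=[N:2]2`. One of them holds C4, C8 and the nitrogen with its hydrogen; the other holds C4, N2, C9 and C8. In the product drawing N2-C9 rises to a double bond, while C9-C8 drops to a single bond and C4-N2 drops to a single bond. At the saddle point the reacting atoms C4 and C8 form a ring of three atoms with a spectator, the ring nitrogen that carries a hydrogen.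

The bookkeeping matters for everything below. The saddle point and the minima on both sides of it were optimised at one level, and every other level is a single point on those same geometries. The convention for these notes: the level is B3LYP-D3(BJ)/def2-SVP in the gas phase and the energies are given in electronic energy, unless something else is named; a barrier is counted from the minimum at the reactant end of the path.

Questions I want answered. How high is the climb from the starting ring to the saddle point? How much does that number move when the functional or the basis set is swapped? Which way does each swap go?

Barriers come before anything else. The geometry's own level gives an 84.6 kcal/mol barrier in electronic energy above the minimum at the reactant end of the path at B3LYP-D3(BJ)/def2-SVP in the gas phase. Next the same functional with its dispersion term left off, for which the calculation gives an 84.2 kcal/mol barrier in electronic energy above the minimum at the reactant end of the path at B3LYP/def2-SVP//B3LYP-D3(BJ)/def2-SVP in the gas phase. Then the other functional with the other basis set, where the calculation gives a 79.0 kcal/mol barrier in electronic energy above the minimum at the reactant end of the path at ωB97M-V/def2-TZVP//B3LYP-D3(BJ)/def2-SVP in the gas phase.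

Now the reaction energies, in the same order of levels. From minimum to minimum the calculation gives a reaction energy of 77.1 kcal/mol in electronic energy between the minima at the two ends of the path at B3LYP-D3(BJ)/def2-SVP in the gas phase. The second level yields a reaction energy of 76.7 kcal/mol in electronic energy between the minima at the two ends of the path at B3LYP/def2-SVP//B3LYP-D3(BJ)/def2-SVP in the gas phase. The third level yields a reaction energy of 70.0 kcal/mol in electronic energy between the minima at the two ends of the path at ωB97M-V/def2-TZVP//B3LYP-D3(BJ)/def2-SVP in the gas phase.

Finally the shifts in the barrier against the geometry's own level. For the second level, going from B3LYP-D3(BJ)/def2-SVP to B3LYP/def2-SVP//B3LYP-D3(BJ)/def2-SVP, in electronic energy in the gas phase, moves the barrier, counted from the minimum at the reactant end of the path, by 0.3 kcal/mol, which counts as about the same. For the third level, going from B3LYP-D3(BJ)/def2-SVP to ωB97M-V/def2-TZVP//B3LYP-D3(BJ)/def2-SVP, in electronic energy in the gas phase, lowers the barrier, counted from the minimum at the reactant end of the path, by 5.6 kcal/mol.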